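The diene `FC(F)(F)[C:4]([CH:5]=[CH2:7])=[CH2:6]` carries a trifluoromethyl group on the inner carbon C4. C4 is doubly bonded to the methylene end C6 and singly bonded to C5, and C5 is doubly bonded to the methylene end C7. The imine `C/[N:2]=[CH:3]/C1CC1` has a methyl group on N2 and a cyclopropyl group on C3, and these two atoms share the double bond that adds across the diene. Either diene end can meet either imine atom, and there the paths fork. The meta orientation, drawn as `FC(F)(F)[C:4]([CH:5]=[CH2:7])=[CH2:6].C/[N:2]=[CH:3]/C1CC1>>C[N:2]1[CH2:7][CH:5]=[C:4](C(F)(F)F)[CH2:6][C@@H:3]1C1CC1`, forms C6-C3 and C7-N2. The para orientation forms C7-C3 and C6-N2 and gives `C[N:2]1[CH2:6][C:4](C(F)(F)F)=[CH:5][CH2:7][C@@H:3]1C1CC1`. In either orientation a ring of six atoms closes, C4-C5 rises to a double bond, and C6-C4, C5-C7 and C3-N2 drop to single bonds. Each orientation goes by two names, exo and endo, with the cyclopropyl group as the reference group and the same bonds changing. The four paths are exo meta, exo para, endo meta and endo para.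

The forecaster reasoned that the trifluoromethyl group would polarise the diene and leave C6 as the most electron-poor end. It reasoned that N2 would act as the nucleophilic end of the imine and C3 as the electrophilic end. The forecaster expected that pairing N2 with C6 and C3 with C7 would give the para paths lower barriers than the meta paths. The meta pairing should suffer from mismatched polarity. The forecaster thought that the cyclopropyl group would offer no pi system for overlap. The forecaster expected that exo would lie slightly below endo in both orientations, and that this gap would be narrower than the gap between orientations.

Unless the sentence names something else, read every energy as electronic energy at ωB97M-V/def2-TZVP on geometries from B3LYP-D3(BJ)/def2-SVP in the gas phase and every barrier as measured from the separated molecules. The blind forecast that the barriers would rise in the order the exo para path, the endo para path, the exo meta path and the endo meta path holds as far as the calculation tells them apart: in rising order of the barrier in electronic energy above the separated molecules at ωB97M-V/def2-TZVP//B3LYP-D3(BJ)/def2-SVP in the gas phase: the exo para path, 17.9 kcal/mol; the endo para path, 21.1 kcal/mol, and the exo meta path, 21.3 kcal/mol, about the same; the endo meta path, 24.1 kcal/mol.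

Bond orders are Wiberg bond orders in the IAO basis, at B3LYP-D3(BJ)/def2-SVP. At every transition state the reacting atoms form a ring of six atoms. The exo meta saddle point has C6-C3 at 2.73 Å and C7-N2 at 1.81 Å at the transition state of the exo meta path, and C7-N2 is further along than C6-C3 at the transition state of the exo meta path. On the same structure, the two forming bonds have made 37% of their change in bond order on average at the transition state of the exo meta path, and the transition state of the exo meta path is early. Next comes the exo para saddle point, with C7-C3 at 2.93 Å and C6-N2 at 1.79 Å at the transition state of the exo para path, and C6-N2 is further along than C7-C3 at the transition state of the exo para path. For this structure, the two forming bonds have made 35% of their change in bond order on average at the transition state of the exo para path, and the transition state of the exo para path is early. The endo meta path reaches C6-C3 at 2.41 Å and C7-N2 at 1.88 Å at the transition state of the endo meta path, and C7-N2 is further along than C6-C3 at the transition state of the endo meta path. Here the two forming bonds have made 40% of their change in bond order on average at the transition state of the endo meta path, and the transition state of the endo meta path is central. The endo para path comes to C7-C3 at 2.90 Å and C6-N2 at 1.73 Å at the transition state of the endo para path, and at the transition state of the endo para path, C7-C3 is less advanced than C6-N2. In this last structure the two forming bonds have made 38% of their change in bond order on average at the transition state of the endo para path, and the transition state of the endo para path is early.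

Within the para pair, the exo para path is favoured over the endo para path, of the paths computed, and the barrier in electronic energy above the separated molecules at ωB97M-V/def2-TZVP//B3LYP-D3(BJ)/def2-SVP in the gas phase of the exo para path lies 3.2 kcal/mol below that of the endo para path. Within the exo pair, the barrier in electronic energy above the separated molecules at ωB97M-V/def2-TZVP//B3LYP-D3(BJ)/def2-SVP in the gas phase of the exo para path lies 3.4 kcal/mol below that of the exo meta path. The four paths span a range of 6.2 kcal/mol between the lowest and the highest value of the barrier in electronic energy above the separated molecules at ωB97M-V/def2-TZVP//B3LYP-D3(BJ)/def2-SVP in the gas phase in the series.

How evenly do the two forming bonds share the work at each saddle point? In rising order of the synchronicity at the transition state: the endo para path, 0.32, and the exo para path, 0.35, about the same; the exo meta path, 0.48; the endo meta path, 0.69. On the product side, in rising order of the reaction energy in electronic energy between the separate, relaxed molecules of the two sides at ωB97M-V/def2-TZVP//B3LYP-D3(BJ)/def2-SVP in the gas phase: the endo meta path, -36.2 kcal/mol, and the exo meta path, -36.2 kcal/mol, and the endo para path, -36.1 kcal/mol, and the exo para path, -36.1 kcal/mol, about the same. With the geometry's own method, the exo meta path has a barrier on the exo meta path of 14.7 kcal/mol in electronic energy above the separated molecules at B3LYP-D3(BJ)/def2-SVP in the gas phase, and the exo para path has a barrier on the exo para path of 11.7 kcal/mol in electronic energy above the separated molecules at B3LYP-D3(BJ)/def2-SVP in the gas phase. The endo meta path has a barrier on the endo meta path of 17.6 kcal/mol in electronic energy above the separated molecules at B3LYP-D3(BJ)/def2-SVP in the gas phase, and the endo para path has a barrier on the endo para path of 14.5 kcal/mol in electronic energy above the separated molecules at B3LYP-D3(BJ)/def2-SVP in the gas phase.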